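I start with the ring in which the bonds change, and I write the step down to see it: `C/[CH:3]=[CH:5]/[CH:4]=[CH:9]/Cl.Brc1ccc(C[CH:7]=[O:6])cc1>>C[C@H:3]1[CH:5]=[CH:4][C@@H:9](Cl)[O:6][C@@H:7]1Cc1ccc(Br)cc1`. Two molecules stand left of the arrow. One is a chain with the four alkene carbons C3, C5, C4 and C9, a methyl group on C3 and a chlorine on C9. The other is an aldehyde: C7 carries O6 and a methylene group that leads to a bromophenyl ring. I walk round the atoms: C3, C5, C4, C9, O6, C7, and back to C3. At the saddle point the reacting atoms form a ring of six atoms, and its shape is exo. Two bonds form, C3-C7 and C9-O6. C3-C5 drops to a single bond. C4-C9 drops to a single bond. C7-O6 drops to a single bond. C5-C4 rises to a double bond. As drawn, from left to right, this step is a hetero-Diels-Alder reaction of a diene with a heterodienophile.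

Now the energies. The saddle point and the minima on both sides were optimised at B3LYP-D3(BJ)/def2-SVP. Every other level I take up here is a single point on those structures. How high is the barrier at the geometry's own level? And how far does the number differ at each of the others? What follows is electronic energy at B3LYP-D3(BJ)/def2-SVP in the gas phase, with each barrier counted from the separated molecules, wherever nothing else is named. The climb comes out as a barrier of 18.0 kcal/mol in electronic energy above the separated molecules at B3LYP-D3(BJ)/def2-SVP in the gas phase. For the whole step I have a reaction energy of -32.0 kcal/mol in electronic energy between the separate, relaxed molecules of the two sides at B3LYP-D3(BJ)/def2-SVP in the gas phase.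

I take the names in order, one functional and then one basis set at a time. What comes first? The calculation has a barrier of 30.7 kcal/mol in electronic energy above the separated molecules at B3LYP/def2-SVP//B3LYP-D3(BJ)/def2-SVP in the gas phase. From B3LYP-D3(BJ)/def2-SVP to B3LYP/def2-SVP//B3LYP-D3(BJ)/def2-SVP the barrier, counted from the separated molecules, rises by 12.7 kcal/mol; both barriers are in electronic energy in the gas phase. The whole step stands at a reaction energy of -21.9 kcal/mol in electronic energy between the separate, relaxed molecules of the two sides at B3LYP/def2-SVP//B3LYP-D3(BJ)/def2-SVP in the gas phase.

I change the basis set next. Here I find a barrier of 30.2 kcal/mol in electronic energy above the separated molecules at B3LYP/6-31G(d)//B3LYP-D3(BJ)/def2-SVP in the gas phase. From B3LYP-D3(BJ)/def2-SVP to B3LYP/6-31G(d)//B3LYP-D3(BJ)/def2-SVP the barrier, counted from the separated molecules, rises by 12.2 kcal/mol; both barriers are in electronic energy in the gas phase. The two sides of the step are then separated by a reaction energy of -22.3 kcal/mol in electronic energy between the separate, relaxed molecules of the two sides at B3LYP/6-31G(d)//B3LYP-D3(BJ)/def2-SVP in the gas phase.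

Now another functional. What is the barrier there? I note a barrier of 21.7 kcal/mol in electronic energy above the separated molecules at ωB97X-D/def2-SVP//B3LYP-D3(BJ)/def2-SVP in the gas phase. From B3LYP-D3(BJ)/def2-SVP to ωB97X-D/def2-SVP//B3LYP-D3(BJ)/def2-SVP the barrier, counted from the separated molecules, rises by 3.7 kcal/mol; both barriers are in electronic energy in the gas phase. For the whole step I write down a reaction energy of -37.2 kcal/mol in electronic energy between the separate, relaxed molecules of the two sides at ωB97X-D/def2-SVP//B3LYP-D3(BJ)/def2-SVP in the gas phase.

Then I keep that functional and change the basis set. The saddle point now comes to a barrier of 25.6 kcal/mol in electronic energy above the separated molecules at ωB97X-D/def2-TZVP//B3LYP-D3(BJ)/def2-SVP in the gas phase. From B3LYP-D3(BJ)/def2-SVP to ωB97X-D/def2-TZVP//B3LYP-D3(BJ)/def2-SVP the barrier, counted from the separated molecules, rises by 7.6 kcal/mol; both barriers are in electronic energy in the gas phase. The step as a whole has a reaction energy of -30.5 kcal/mol in electronic energy between the separate, relaxed molecules of the two sides at ωB97X-D/def2-TZVP//B3LYP-D3(BJ)/def2-SVP in the gas phase.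

One name remains. It keeps that basis set and changes the functional. What does it give? I arrive at a barrier of 23.7 kcal/mol in electronic energy above the separated molecules at ωB97M-V/def2-TZVP//B3LYP-D3(BJ)/def2-SVP in the gas phase. From B3LYP-D3(BJ)/def2-SVP to ωB97M-V/def2-TZVP//B3LYP-D3(BJ)/def2-SVP the barrier, counted from the separated molecules, rises by 5.7 kcal/mol; both barriers are in electronic energy in the gas phase. For the whole step the last entry is a reaction energy of -32.6 kcal/mol in electronic energy between the separate, relaxed molecules of the two sides at ωB97M-V/def2-TZVP//B3LYP-D3(BJ)/def2-SVP in the gas phase.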